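You are looking at what the forecaster saw, with no calculation at hand: `[CH:3]#[N+:2][NH-:7].C[C:9]#[C:4]c1ccco1>>C[c:9]1[nH:7][n:2][cH:3][c:4]1-c1ccco1`. The forecaster thought at once of a large driving force toward the new ring. As drawn, from left to right, this step is a 1,3-dipolar cycloaddition of a nitrile imine to an alkyne. Partner A is `[CH:3]#[N+:2][NH-:7]`, which bears N2, C3 and N7, and partner B is `C[C:9]#[C:4]c1ccco1`, which bears C4 and C9.

Read the atoms off the drawing with me. In partner A, N2 stands between C3 and N7. C3 carries one hydrogen and a triple bond to N2, N2 carries the positive formal charge, and N7 carries one hydrogen and the negative formal charge. In partner B, a triple bond joins C9 to C4, with a methyl group on C9 and a furan ring on C4. Which atoms must meet? Two bonds form, C3-C4 and N7-C9, and C3, N2, N7, C9 and C4 then make up a five-membered ring.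

So how high should the barrier be? The forecaster judged partner A to be a very reactive parent dipole. It reasoned that the furan ring on C4 should activate the triple bond of partner B by conjugation. With that reactivity and that driving force, the climb should be low.

And the lengths? The forecaster reasoned that C3 should have the larger coefficient in its occupied orbital and would bond to the conjugated carbon C4. It expected the C3-C4 distance to be the shorter of the two at the transition state. It reasoned that bonding from the N7 end should develop more slowly, and it expected the methyl group on C9 to stand in the way of that approach.

How should the transition state look, then? The forecaster concluded that a low barrier against a large driving force would give an early, reactant-like structure.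

Now open the calculation. What lies between the two sides? The saddle point has a single imaginary frequency of 358i cm-1, and the path has a single stage.

How long are the two forming bonds there? The optimised structure has C3-C4 at 2.35 Å at the transition state. The forecast of 2.22 Å for C3-C4 was 0.13 Å too short, which counts as a hit. On the nitrogen side you find N7-C9 at 2.42 Å. The forecast of 2.45 Å for N7-C9 was 0.03 Å too long, which counts as a hit.

How high is the climb to that structure? Unless the sentence names something else, read every energy as electronic energy at ωB97M-V/def2-TZVP on geometries from B3LYP-D3(BJ)/def2-SVP in the gas phase and every barrier as measured from the separated molecules. With that settled, the barrier in electronic energy above the separated molecules in the gas phase, always with the saddle point and the minima on both sides as optimised at B3LYP-D3(BJ)/def2-SVP, comes to 6.6 kcal/mol at B3LYP-D3(BJ)/def2-SVP, 5.4 kcal/mol at B3LYP-D3(BJ)/6-31G(d), 9.1 kcal/mol at B3LYP-D3(BJ)/def2-TZVP, 11.9 kcal/mol at ωB97X-D/def2-TZVP and 9.4 kcal/mol at ωB97M-V/def2-TZVP. The blind forecast of 11.0 kcal/mol for the barrier in electronic energy above the separated molecules at ωB97M-V/def2-TZVP//B3LYP-D3(BJ)/def2-SVP in the gas phase was 1.6 kcal/mol too high, which counts as a hit.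

What does it cost to bend the two molecules into shape, and what comes back from their contact? The 10.0 kcal/mol of electronic energy to distort partner A, the 8.3 kcal/mol of electronic energy to distort partner B and the electronic interaction energy of -11.7 kcal/mol between them add up to the barrier of 6.6 kcal/mol in electronic energy above the separated molecules at B3LYP-D3(BJ)/def2-SVP in the gas phase. Compare the two partners: the electronic distortion energy of partner A at B3LYP-D3(BJ)/def2-SVP in the gas phase, 10.0 kcal/mol, is larger than that of partner B, 8.3 kcal/mol. The whole step comes to a -110.8 kcal/mol reaction energy between the separate, relaxed molecules of the two sides, in electronic energy at ωB97M-V/def2-TZVP//B3LYP-D3(BJ)/def2-SVP in the gas phase.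

By bond order is meant the Wiberg bond order in the IAO basis, by charge the IAO charge, at B3LYP-D3(BJ)/def2-SVP. With that in mind, how far have the bonds come? The finished ring has C3-C4 at 1.43 Å at the product end of the path and N7-C9 at 1.36 Å. C3-C4 has covered 16% of the way to its product bond order at the transition state, and N7-C9 has covered 15% of the way to its product bond order. On average the two forming bonds stand at 16% of their change in bond order. What of the multiple bonds of the two partners? The saddle point has a C4-C9 bond order of 2.47 and a C3-N2 bond order of 2.17. You can also read a synchronicity of 0.96 at the transition state, and C3-C4 and N7-C9 are about equally far along at the transition state. As to the look of the transition state, the blind forecast that the transition state would be early holds: this is an early transition state.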